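`c1cc([Se:1]c2ccoc2)co1.C1CC1[C:7](=[O:6])[O:5][OH:4]`

Two furan rings make up one partner, each a five-membered ring with one oxygen in it. Se1 stands between them, bonded to one ring carbon of each, and it carries nothing else as drawn. The other partner holds a three-membered carbon ring. That ring is attached to C7, which also bears O6 as a carbonyl oxygen and O5 through a single bond. O5 is joined to O4, and O4 bears H4 at the end of the chain. The reaction as drawn is `c1cc([Se:1]c2ccoc2)co1.C1CC1[C:7](=[O:6])[O:5][OH:4]>>c1cc([Se:1](c2ccoc2)=[O:4])co1.C1CC1[C:7]([OH:6])=[O:5]`. As drawn, from left to right, this step is an oxidation of a selenide to the selenoxide by a peracid.

Reading the two sides against each other, Se1-O4 forms and H4-O6 forms, while O4-H4 breaks and O4-O5 breaks. Two bonds form and two break. On the acid side, O5-C7 rises to a double bond and C7-O6 drops to a single bond. O4 ends on Se1, and H4 ends on O6. What the drawing leaves open is the path: where the saddle point lies on it, how high it stands, and in what sequence the bonds change. Here the level is B3LYP-D3(BJ)/def2-SVP in the gas phase, energies are told in electronic energy and a barrier is measured from the complex of the two partners, save where something else is named. The bond orders are of Wiberg's kind, in the IAO basis.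

The atom to follow is O4, with its links to Se1, O5 and H4, along with the contact between H4 and O6. 25% into the stretch of the path in which the bonds change, the electronic energy at B3LYP-D3(BJ)/def2-SVP in the gas phase stands at 12.5 kcal/mol above the complex of the two partners; Se1-O4 is 2.38 Å long (bond order 0.32), H4-O6 is 1.75 Å long (0.10), O4-H4 is 0.99 Å long (0.75), O4-O5 is 1.70 Å long (0.64).

Where does the transition state lie on this path? The transition state comes at 32% of the stretch of the path in which the bonds change. The climb to that saddle point comes out as a barrier of 12.7 kcal/mol above the complex of the two partners, in electronic energy at B3LYP-D3(BJ)/def2-SVP in the gas phase. Beside it stands a barrier of 21.4 kcal/mol above the complex of the two partners, in electronic energy at ωB97M-V/def2-TZVP//B3LYP-D3(BJ)/def2-SVP in the gas phase. And how far have the four bonds come at that saddle point? At the transition state the four forming and breaking bonds stand, on average, at 22% of their change in bond order; under 40% counts as early and over 60% as late, so it is early; the per cent of the stretch measures something else, the place on the way. How do the two bonds at H4 stand there? H4-O6 and O4-H4 are about equally far along at the transition state, and at the transition state, O4-H4 is less advanced than O4-O5.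

Do the four bonds change together or one after the other? Along the path O4-O5 changes before O4-H4, and along the path O4-H4 lags behind Se1-O4. Around H4, along the path H4-O6 and O4-H4 change together. The path has a single stage.

Now back to the bonds around O4, with Se1 and O5 on either side of it. 52% into the stretch of the path in which the bonds change, the electronic energy at B3LYP-D3(BJ)/def2-SVP in the gas phase stands at 10.6 kcal/mol above the complex of the two partners; Se1-O4 is 2.11 Å long (bond order 0.62), H4-O6 is 1.70 Å long (0.14), O4-H4 is 1.01 Å long (0.72), O4-O5 is 1.98 Å long (0.33). The path goes on beyond the point at 52% of that stretch: the energy there is still 43.8 kcal/mol above the minimum at the product end of the path. The calculation gives a reaction energy that comes to -33.2 kcal/mol between the minima at the two ends of the path, in electronic energy at B3LYP-D3(BJ)/def2-SVP in the gas phase.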